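`[CH2:5]=[N+:9]=[N-:3].CC(C)N(C)[C:4]#[N:6]`

Groups first. C4, the nitrile carbon, carries one substituent, an amine nitrogen that bears a methyl group and an isopropyl group; that nitrogen stands outside the reacting atoms. N6, at the other end of the triple bond, carries no substituent at all. On the other partner, C5 is a methylene carbon with its two hydrogens, doubly bonded to N9, which carries the formal plus charge. N9 is doubly bonded in turn to N3, the end nitrogen, which carries the formal minus charge and no substituent. The whole step as drawn: `[CH2:5]=[N+:9]=[N-:3].CC(C)N(C)[C:4]#[N:6]>>CC(C)N(C)[C:4]1=[N:6][N:3]=[N:9][CH2:5]1`.

The step drawn here, read from left to right, is a 1,3-dipolar cycloaddition of a diazo compound to a nitrile.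

Five atoms take part: C5, N9 and N3 from the diazo compound, C4 and N6 from the nitrile. N9 stands between C5 and N3 and gets no new partner. Each end of the diazo unit meets one end of the triple bond: C5 pairs with C4, and N3 pairs with N6. C5-C4 is a new bond and N3-N6 is a new bond, so two bonds form, and none breaks. C5-N9 drops to a single bond. C4-N6 is triple in the nitrile and double in the product. N9-N3 is drawn double on both sides of the arrow, so the drawing shows no change there. What is new in the product is a neutral five-membered ring with no formal charges left: C5 is now a ring methylene, and C4 keeps its amine nitrogen as the ring's one substituent.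

On geometries from B3LYP-D3(BJ)/def2-SVP throughout: electronic energies in the gas phase, with barriers from the separated molecules. This step's barrier is 24.3 kcal/mol at B3LYP/def2-SVP and 18.7 kcal/mol at B3LYP-D3(BJ)/def2-SVP: it moves by -5.6 kcal/mol. Eight of ten of the 47 steps of its class computed alike show a move between -8.7 kcal/mol and -5.2 kcal/mol, with a median of -6.6 kcal/mol: this step lies inside that span. In eight of ten or more of these steps the class's median, added to the barrier at B3LYP/def2-SVP, gave the barrier at B3LYP-D3(BJ)/def2-SVP to within 2.1 kcal/mol: on a next step of the class computed alike allow for that much. For this step the sum is 17.7 kcal/mol and the barrier at B3LYP-D3(BJ)/def2-SVP 18.7 kcal/mol: 1.0 kcal/mol apart, within the allowance; taken as it is, the barrier at B3LYP/def2-SVP misses that at B3LYP-D3(BJ)/def2-SVP by 5.6 kcal/mol; this step is one of the 47 steps counted.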